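`COC(=O)[CH:4]=[N+:1]=[N-:3].CC(=O)OC[C:5]#[C:8]C`

The ring of atoms in which the bonds change has five members, C4, N1, N3, C8 and C5, and they come from two molecules: `COC(=O)[CH:4]=[N+:1]=[N-:3].CC(=O)OC[C:5]#[C:8]C>>COC(=O)[C@H:4]1[N:1]=[N:3][C:8](C)=[C:5]1COC(C)=O`. As drawn, from left to right, this step is a 1,3-dipolar cycloaddition of a diazo compound to an alkyne.

In `COC(=O)[CH:4]=[N+:1]=[N-:3]`, C4 carries the ester group and one hydrogen. It is joined to N1, which is joined to the terminal N3. The drawing puts a formal positive charge on N1 and a formal negative charge on N3. In `C[C:8]#[C:5]COC(C)=O`, C5 and C8 are the two ends of the triple bond: C5 carries the methylene group with the acetate on it, and C8 carries a methyl group.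

Three links of the ring exist in the reactants: C4-N1, N1-N3 and C5-C8. The two missing links are C4-C5 and N3-C8. These two bonds form, so a five-membered ring closes. As drawn, C4-N1 drops to a single bond. C5-C8, a triple bond in the alkyne, stands as a double bond in the ring. The ester group stays on C4, the methyl group stays on C8, and the methylene group with the acetate stays on C5. The drawn product carries no formal charges.

Now for the path, from the reactant end onward. Unless something else is named, barriers are counted from the complex of the two partners and given in electronic energy, in the gas phase, at B3LYP-D3(BJ)/def2-SVP. By bond order is meant the Wiberg bond order in the IAO basis. Along the path the bonds change in one stage.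

Where on the path does the transition state lie? The transition state comes at 35% of the stretch of the path in which the bonds change. The atoms to look at there are the pairs C4 and C5, and N3 and C8. 35% into the stretch of the path in which the bonds change, the electronic energy at B3LYP-D3(BJ)/def2-SVP in the gas phase stands at 21.6 kcal/mol above the complex of the two partners; C4-C5 is 2.27 Å long (bond order 0.29), N3-C8 is 2.22 Å long (0.29). The shape there is s-trans: the oxygen of the non-reacting carbonyl group on C4 lies on the side of its bond to C4 away from the double bond C4-N1.

How far have the two forming bonds come at the transition state? The two forming bonds have made 28% of their change in bond order at the transition state, on average: by that measure (under 40% early, over 60% late) it is early; where it lies on the way, in per cent of the stretch, is another measure.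

How high is the barrier? The calculation gives a 21.6 kcal/mol barrier above the complex of the two partners, in electronic energy at B3LYP-D3(BJ)/def2-SVP in the gas phase, and beside it stands a 24.3 kcal/mol barrier above the complex of the two partners, in electronic energy at ωB97M-V/def2-TZVP//B3LYP-D3(BJ)/def2-SVP in the gas phase.

What do C4-C5 and N3-C8 look like at the close of the stretch? 99% into the stretch of the path in which the bonds change, the electronic energy at B3LYP-D3(BJ)/def2-SVP in the gas phase stands at 28.6 kcal/mol below the complex of the two partners; C4-C5 is 1.57 Å long (bond order 0.95), N3-C8 is 1.54 Å long (1.00).

At 99% of that stretch the path is not yet at its end: the energy there lies 11.7 kcal/mol above the minimum at the product end of the path. The step comes with a reaction energy that comes to -40.3 kcal/mol between the minima at the two ends of the path, in electronic energy at B3LYP-D3(BJ)/def2-SVP in the gas phase.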